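Take a look at the lactone `COc1ccccc1[C@@:9]1(C(F)(F)F)[CH2:6][C:7](=O)[O:5]1`. What sits on its reacting atoms? C9 carries a trifluoromethyl group and an aryl ring with a methoxy group on the ring carbon next to the point of attachment, and it is also bonded to the ring oxygen O5 and to the methylene carbon C6. C6 bears two hydrogens and no other group. C7 is the carbonyl carbon of the ester, bonded to C6 and O5, and its carbonyl oxygen carries no label. The lactone is a four-membered ring, and C9 is a stereocentre as drawn.

Where does the step lead? Here is the whole reaction: `COc1ccccc1[C@@:9]1(C(F)(F)F)[CH2:6][C:7](=O)[O:5]1>>COc1ccccc1[C:9](C(F)(F)F)=[O:5].O=[C:7]=[CH2:6]`. On the right you see two molecules, the trifluoromethyl ketone `COc1ccccc1[C:9](=[O:5])C(F)(F)F` and ketene `[CH2:6]=[C:7]=O`. So one molecule gives two, and you can work out the bond changes by reading across the arrow. C6-C9 breaks, and O5-C7 breaks. These are opposite sides of the ring. What becomes of the remaining two ring bonds? C6-C7 rises to a double bond in ketene, and C9-O5 rises to a double bond in the ketone. The aryl ring, its methoxy group and the trifluoromethyl group all stay on C9, which is now a carbonyl carbon and no longer a stereocentre. C6 is the methylene end of ketene, and C7 keeps its carbonyl oxygen and carries both double bonds. Are there formal charges to track? There are none: every atom as drawn is neutral on both sides of the arrow.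

How high is the barrier for this one step? Energies are electronic, at B3LYP-D3(BJ)/def2-SVP; the barrier is counted from the minimum at the reactant end of the path; each number in a solvent rests on single points at the gas-phase geometries and is set against the gas phase; 0.5 kcal/mol or less counts as about the same. The calculation gives the ring opening a barrier of 55.1 kcal/mol in the gas phase. In the conductor-like model acetonitrile raises the barrier by 0.3 kcal/mol and toluene raises it by 0.2 kcal/mol: both count as about the same as in the gas phase. In SMD acetonitrile raises the barrier by 1.0 kcal/mol and toluene raises it by 0.8 kcal/mol. The two continuum models part most for acetonitrile: SMD gives a barrier 0.7 kcal/mol higher than the conductor-like model. The charges are IAO charges. The labelled atoms are the ring atoms of the lactone as drawn, C9, C6, C7 and O5: C6-C9 and O5-C7 break, while C6-C7 and C9-O5 each rise to a double bond. The labelled atoms bear 0.14 e more charge, whatever its sign, at the transition state than at the reactant end of the path. Of every 100 steps computed alike whose labelled atoms bear over 0.10 e more charge, signs aside, at the transition state, acetonitrile in the conductor-like model lowers the barrier in 62, leaves it about the same in 21 and raises it in 17: this step is one of the 21 with about the same barrier; in SMD acetonitrile raises this step's barrier. With the geometries unchanged, a better level, ωB97M-V/def2-TZVP, gives this step a gas-phase barrier of 62.8 kcal/mol.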